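Two groups sit on one ring carbon in this drawing: `COC(OC)[C@@:1]1([C:4](C)=O)[CH:8]=[CH:3][CH:9]=[CH:7]1>>COC(OC)[C:1]1=[CH:7][CH:9]=[CH:3][C@H:8]1[C:4](C)=O`. The step drawn here, read from left to right, is a [1,5]-sigmatropic shift of an acyl group around a cyclopentadiene ring.

The starting material is built on a five-membered carbon ring with two double bonds. C1 is the one saturated ring atom, and it has no hydrogen. It bears a dimethoxymethyl group, which is a carbon with two methoxy groups and one hydrogen, and an acetyl group, attached through its carbonyl carbon C4. C1 has two ring neighbours, C7 and C8. Each of these bears one hydrogen, as do C3 and C9. The ring runs C1, C8, C3, C9, C7 and back to C1, with the double bonds at C8-C3 and C9-C7, joined by the single bond C3-C9. The carbonyl carbon C4 therefore stands one atom away from C8, with C1 between them.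

The step breaks C4-C1 and forms C4-C8, so the acetyl group passes from C1 to the neighbouring ring carbon, with its methyl group and carbonyl oxygen untouched. In the same step, C8-C3 drops to a single bond and C9-C7 drops to a single bond, while C1-C7 rises to a double bond and C3-C9 rises to a double bond. In the product, C8 is the saturated ring atom, bearing the acetyl group and its hydrogen, and C1 is a carbon of a ring double bond, bearing the dimethoxymethyl group.

Both barriers count from the reactant at its lowest located minimum, at B3LYP-D3(BJ)/def2-SVP in the gas phase, with geometries and harmonic frequencies of that level; in this class one molecule passes through the saddle point. The energy that vibrations keep at absolute zero, the zero-point energy, differs between starting point and saddle point: that difference is added. 24.5 kcal/mol in electronic energy, 23.7 kcal/mol with zero-point energy: a correction of -0.8 kcal/mol. Four in five of 145 counted reactions of the class show a correction from -1.5 kcal/mol to -0.8 kcal/mol, median -1.0 kcal/mol. For a further reaction of the class: its electronic barrier less 1.0 kcal/mol, margin 0.5 kcal/mol: enough in at least four of five counted reactions. What the median correction gives here, 23.5 kcal/mol, misses the computed 23.7 kcal/mol by 0.2 kcal/mol: inside the margin.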